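One bond has to be made and one has to be broken in `C[C@@:7]1([CH:3]=O)[CH:8]=[CH:5][CH:4]=[C:2]1c1ccncc1>>C[C:7]1=[CH:8][CH:5]=[CH:4][C@:2]1(c1ccncc1)[CH:3]=O`: C3-C2 forms and C3-C7 breaks. The step drawn here, read from left to right, is a [1,5]-sigmatropic shift of an acyl group around a cyclopentadiene ring.

What is the reactant? It is a cyclopentadiene, a five-membered carbon ring running C7, C8, C5, C4, C2 and back to C7. Its two double bonds lie between C8 and C5 and between C4 and C2, with the single bond C4-C5 linking them. C8, C5 and C4 each bear one hydrogen. C2 bears a pyridine ring, attached through the carbon opposite the ring nitrogen. C7 is the saturated ring carbon. It bears a methyl group and the formyl group, and with its two ring neighbours these make four different groups, so C7 is a stereocentre.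

What travels? The formyl group travels, with C3 as its point of attachment. C3 keeps its hydrogen and its doubly bonded oxygen throughout. C7 and C2 are neighbours in the ring, so the group passes to the adjacent ring carbon, the one that holds the pyridine ring.

What happens to the ring bonds? C7-C8 rises to a double bond, and so does C4-C5. C2-C4 drops to a single bond, and so does C5-C8.

What is new in the product? C2 is now the saturated ring carbon and the stereocentre, bearing both the pyridine ring and the formyl group. C7 is now a doubly bonded ring carbon, and the methyl group is its one substituent.

The geometries come from B3LYP-D3(BJ)/def2-SVP; the barriers, electronic energies in the gas phase, count from the reactant at its lowest located minimum. +1.2 kcal/mol: by so much this step's barrier moves from M06-2X/def2-TZVP, 15.6 kcal/mol, to ωB97M-V/def2-TZVP, 16.8 kcal/mol. Its class, 136 steps computed alike, has a median of +1.6 kcal/mol for that change, with eight of ten from +1.2 kcal/mol to +1.9 kcal/mol: this step lies at the lower edge of that span. A next step of this class computed alike: its barrier at M06-2X/def2-TZVP plus the class's median, give or take 0.4 kcal/mol, is what to expect at ωB97M-V/def2-TZVP: it held in eight of ten or more of these steps. For this step too the sum came within the allowance: 17.2 kcal/mol, 0.4 kcal/mol from its barrier at ωB97M-V/def2-TZVP; taken as it is, the barrier at M06-2X/def2-TZVP misses that at ωB97M-V/def2-TZVP by 1.2 kcal/mol; this step is itself among the 136 steps counted.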